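You want the bonds to make and break in `O[C:1](O)=[O:6].C=[CH:8][OH:2]>>C=[CH:8][O:6][C:1](O)(O)[OH:2]`: C1-O2 and O6-C8 to make, C8-O2 to break. In this step, as in every member of its class, two carbon-oxygen bonds form, a carbon-oxygen bond breaks and a carbon-oxygen double bond becomes a single bond; the members are steps that start from two molecules, all from a public data set and recomputed here. Of a structure only the changing bonds, and which of them have an atom in common, decide on membership; 10 non-hydrogen atoms is the largest member's size.

What are the two molecules? One is carbonic acid: C1 carries two hydroxyl groups and a double bond to O6. The other is vinyl alcohol, a two-carbon chain in which a methylene end is doubly bonded to C8, and C8 bears a hydrogen and the hydroxyl oxygen O2. Which atoms take part? From the acid come C1 and O6, from the alcohol C8 and O2, and each of these pairs is bonded in its own molecule. The pairs trade partners: O2 goes over to C1 with its hydrogen, and O6 takes the place on C8 that O2 gives up. At the saddle point the reacting atoms form a ring of four atoms, running C1, O2, C8, O6. And what do you get? C1-O6 drops to a single bond, and C1 now bears four oxygens: O6, O2 and its two original hydroxyl groups. O6 now links C1 to C8, and O2 is a hydroxyl oxygen on C1.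

On geometries from B3LYP-D3(BJ)/def2-SVP throughout: electronic energies in the gas phase, with barriers from the separated molecules. Between B3LYP/def2-SVP and B3LYP-D3(BJ)/def2-SVP this step's barrier moves by -3.5 kcal/mol: from 74.4 kcal/mol to 70.9 kcal/mol. Its class, 102 steps computed alike, has a median of -4.5 kcal/mol for that change, with eight of ten from -6.0 kcal/mol to -3.7 kcal/mol: this step lies over the upper end of that span. For a next step of this class computed alike, add the class's median to its barrier at B3LYP/def2-SVP and allow 1.5 kcal/mol either way for the barrier at B3LYP-D3(BJ)/def2-SVP: eight of ten or more of the counted steps lay inside. Taken as it is, this step's barrier at B3LYP/def2-SVP misses the one at B3LYP-D3(BJ)/def2-SVP by 3.5 kcal/mol; with the median added the sum reads 69.9 kcal/mol and misses by 1.0 kcal/mol: within the allowance; the allowance is the greater distance from the median to an end of the span, so a step past the end nearer the median may still lie within it. This step is one of the 102 steps counted.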